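`CCC[C:2]#[N+:7][S-:8].c1coc([CH:3]=[CH2:1])n1`

Look at what is drawn here. One partner is the vinyl oxazole `[CH2:1]=[CH:3]c1ncco1`, the same in both reactions: its C3 carries the oxazole ring, and C1 is the bare methylene end. The other partner is a chain of C2, N7 and S8, and it comes in two versions, `CCC[C:2]#[N+:7][S-:8]` and `Fc1ccccc1[C:2]#[N+:7][S-:8]`. What differs? Only the group on C2: propyl in one, 2-fluorophenyl in the other. And where does that group sit? Directly on a reacting atom: C2-C3 forms, S8-C1 forms, and the product `CCCC1=NSC[C@H]1c1ncco1` carries the group on the new ring.

What would you expect from these structures alone? The forecaster reasoned that the filled orbital of the dipole would donate into the empty orbital of the alkene. It reasoned that a propyl group would make the dipole more nucleophilic. The forecaster expected the 2-fluorophenyl group to delocalize the dipole and to weaken its donation. It thought the ring would also lose conjugation as C2 pyramidalized (a mistaken premise, since C2 only bends from linear to trigonal planar), at a cost in distortion. The forecaster expected some attractive contact between the two rings to trim that disadvantage without reversing it. The forecaster concluded that the propyl member would have the lower barrier, and it guessed a definite size for the gap.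

What follows is electronic energy at ωB97M-V/def2-TZVP on geometries from B3LYP-D3(BJ)/def2-SVP in the gas phase wherever nothing else is named, with each barrier counted from the separated molecules. Which member has the lower barrier? The blind forecast that the propyl member would have the lower barrier holds: the barrier in electronic energy above the separated molecules at ωB97M-V/def2-TZVP//B3LYP-D3(BJ)/def2-SVP in the gas phase for the propyl member, 4.4 kcal/mol, is lower than that for the 2-fluorophenyl member, 5.9 kcal/mol. The blind forecast of 1.5 kcal/mol for the gap by which the propyl member would lie below the other, both barriers taken in electronic energy above the separated molecules at ωB97M-V/def2-TZVP//B3LYP-D3(BJ)/def2-SVP in the gas phase, came out exactly right, which counts as a hit. With the change of group on C2, the barrier in electronic energy above the separated molecules at ωB97M-V/def2-TZVP//B3LYP-D3(BJ)/def2-SVP in the gas phase of the propyl member lies 1.5 kcal/mol below that of the 2-fluorophenyl member. How much of this hangs on the method? The barrier in electronic energy above the separated molecules at B3LYP-D3(BJ)/def2-SVP in the gas phase for the propyl member, 0.0 kcal/mol, is lower than that for the 2-fluorophenyl member, 2.6 kcal/mol.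

Now look at each member's transition state. By bond order is meant the Wiberg bond order in the IAO basis, by charge the IAO charge, at B3LYP-D3(BJ)/def2-SVP. Ask about C2-C3, the new bond at the changed atom, and then about S8-C1. The two members are about the same in the C2-C3 distance, the S8-C1 distance, the charge on C3 and the charge on C1, all at the transition state. The transition state is early in both members. Where does the step end? The reaction energy in electronic energy between the separate, relaxed molecules of the two sides at ωB97M-V/def2-TZVP//B3LYP-D3(BJ)/def2-SVP in the gas phase for the 2-fluorophenyl member, -49.0 kcal/mol, and that for the propyl member, -48.2 kcal/mol, are about the same.

What about the atoms of the dipole? C2, the carrier of the changed group, shows 0.14 e on C2 at the transition state of the propyl member beside 0.12 e on C2 at the transition state of the 2-fluorophenyl member. Now S8, the atom that bonds to C1. The charge on S8 at the transition state of the propyl member, 0.05 e, is more negative than that at the transition state of the 2-fluorophenyl member, 0.09 e. Does the charge on S8 go along with the barrier in this pair? In this pair the lower barrier in electronic energy above the separated molecules at ωB97M-V/def2-TZVP//B3LYP-D3(BJ)/def2-SVP in the gas phase goes with the less positive charge on S8 at the transition state.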